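`CC(=O)OCc1cc[c:4]([N:6]=[N+:1]=[N-:2])[n:7]c1`

Bonds to make and break: N7-N2 forms, joining the pyridine ring nitrogen to the terminal nitrogen of the azide, and nothing breaks outright as drawn. C4-N6 gains double-bond character, going from the single link between ring and azide to a bond inside a new ring. N1-N2 is the outer bond of the azide in the reactant and a ring bond in the product.

The reactant is `CC(=O)OCc1cc[c:4]([N:6]=[N+:1]=[N-:2])[n:7]c1`, a pyridine with two substituents. C4 is the ring carbon directly bonded to the ring nitrogen N7, and it carries the azide through N6. Along the azide chain the atoms run N6, N1, N2, with a formal plus charge on N1 and a formal minus charge on N2. The other substituent is an acetoxymethyl group: a methylene bonded to the ring, then the ester oxygen, then the acetyl carbonyl. It stands on the ring carbon para to C4, and one ring carbon separates it from N7.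

The product is `CC(=O)OCc1cc[c:4]2[n:6][n:1][n:2][n:7]2c1`, an isomer of the reactant with the same atoms. It has two fused rings, one five-membered and one six-membered, and it is drawn with no formal charges. The five-membered ring is a tetrazole made of C4, N6, N1, N2 and N7. C4 and N7 are the atoms shared by both rings. N7 starts with two ring neighbours and ends as a bridgehead bonded to C4, N2 and a ring carbon. The azide no longer exists as a separate group, since all three of its nitrogens are now ring atoms. The acetoxymethyl group stays on the same carbon of the six-membered ring, and none of its bonds changes.

For this reaction's class there is a card, counted over 53 reactions that we computed ourselves; as drawn, each is an azide-tetrazole ring closure, and each has a path that joins its two ends; all of them start from a 2-azidopyridine with a group at position 5. The level is ωB97M-V/def2-TZVP//B3LYP-D3(BJ)/def2-SVP in the gas phase, the energies are electronic, and a barrier counts from the minimum at the reactant end of the path. On the card the middle eight tenths of the barriers run from 19.9 kcal/mol to 20.5 kcal/mol, around a median of 20.2 kcal/mol. As an estimate for a member left out, the median of the others has a mean absolute error of 0.2 kcal/mol; for 100% of the members it lies within two kcal/mol. Made without this reaction, the estimate is 20.2 kcal/mol. The barrier from the calculation itself is 20.2 kcal/mol. Among the card's barriers this one lies inside the span that holds eight of ten. The estimate came out exactly right, to the tenth; the card's mean error is 0.2 kcal/mol. At the saddle point, N7-N2: between 1.97 Å and 1.98 Å in eight of ten of the card's reactions, 1.98 Å by the card's estimate, 1.98 Å in the calculation. By how far its bonds have changed, this is an early transition state.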